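Here is today's step, and keep your eye on the labels: `[H]/N=[C:2](/C)[NH:7][CH:3](CC)[NH2:4]>>[H]/N=[C:2](/C)[NH2:4].[H]/[N:7]=[CH:3]/CC`. Which bonds have to be made and broken? C2-N4 forms, N7-C2 and C3-N4 break, and C3-N7 rises to a double bond. Count them with me: one bond forms, two break, and one changes its order. Read the drawing once more and you see what this does to the atoms. N4 starts on C3 and ends on C2, while N7 keeps C3 as its only carbon partner. Two molecules leave the step: `[H]/N=[C:2](/C)[NH2:4]`, which holds N4 on C2, and `[H]/[N:7]=[CH:3]/CC`, with its double bond between N7 and C3.

What does the path have to pass through? At the saddle point the reacting atoms form a ring of four atoms: C2, N4, C3 and N7. That saddle point and the minima on both sides were optimised at B3LYP-D3(BJ)/def2-SVP, and every other level you meet today is a single point on those structures. Two questions are open. How high is the barrier at each level? And how far does the number differ from one level to another?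

Now for energies: energies are given in electronic energy at B3LYP-D3(BJ)/def2-SVP in the gas phase, unless something else is named, and a barrier is counted from the minimum at the reactant end of the path. Start with the level of the structures themselves. There the calculation gives a barrier of 67.0 kcal/mol in electronic energy above the minimum at the reactant end of the path at B3LYP-D3(BJ)/def2-SVP in the gas phase. And the two ends of the path? Between them lies a 10.3 kcal/mol reaction energy in electronic energy between the minima at the two ends of the path at B3LYP-D3(BJ)/def2-SVP in the gas phase.

Which level next? Two remain. For M06-2X/def2-TZVP, the single points yield a barrier of 68.4 kcal/mol in electronic energy above the minimum at the reactant end of the path at M06-2X/def2-TZVP//B3LYP-D3(BJ)/def2-SVP in the gas phase. The ends of the path stand apart by an 11.2 kcal/mol reaction energy in electronic energy between the minima at the two ends of the path at M06-2X/def2-TZVP//B3LYP-D3(BJ)/def2-SVP in the gas phase. What is the shift against the level of the structures? In electronic energy in the gas phase, the change from B3LYP-D3(BJ)/def2-SVP to M06-2X/def2-TZVP//B3LYP-D3(BJ)/def2-SVP raises the barrier, counted from the minimum at the reactant end of the path, by 1.3 kcal/mol.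

Now ωB97M-V/def2-TZVP, on those same structures. Here the calculation arrives at a barrier of 67.5 kcal/mol in electronic energy above the minimum at the reactant end of the path at ωB97M-V/def2-TZVP//B3LYP-D3(BJ)/def2-SVP in the gas phase. For the ends of the path you get a 10.0 kcal/mol reaction energy in electronic energy between the minima at the two ends of the path at ωB97M-V/def2-TZVP//B3LYP-D3(BJ)/def2-SVP in the gas phase. And the shift this time? In electronic energy in the gas phase, the change from B3LYP-D3(BJ)/def2-SVP to ωB97M-V/def2-TZVP//B3LYP-D3(BJ)/def2-SVP moves the barrier, counted from the minimum at the reactant end of the path, by 0.5 kcal/mol, which counts as about the same.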